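`Fc1ccc([C:10]2=[C:2](F)[C:7](=[O:3])[C:1](=[O:6])[O:8]2)cc1>>[O+:6]#[C-:1].Fc1ccc([C:10](=[O:8])[C:2](F)=[C:7]=[O:3])cc1`

`F[C:2]1=[C:10](c2ccccc2Cl)[O:8][C:1](=[O:6])[C:7]1=[O:3]>>[O+:6]#[C-:1].F[C:2]([C:10](c1ccccc1Cl)=[O:8])=[C:7]=[O:3]`

One class holds both reactions shown: taken from left to right as drawn, either one is a loss of carbon monoxide from a furan-2,3-dione to an alpha-oxoketene.

In both reactions the left-hand side is a single molecule, a five-membered ring of O8, C1, C7, C2 and C10 with a fluorine on C2, and the right-hand side is two molecules. One of these is the same for both members: carbon monoxide, built from C1 and O6. The other is an open chain in which C7 carries O3 and is doubly bonded to C2, while C10 carries O8 as a carbonyl oxygen. On the left-hand side C1 is bonded to O8 and to C7; on the right-hand side O8-C1 and C1-C7 are gone, and the ring with them. No bond on the right-hand side joins two atoms that are unbonded on the left-hand side. C1-O6 rises to a triple bond. O8-C10 rises to a double bond, C7-C2 rises to a double bond, and C2-C10 drops to a single bond. The one group that is changed is the aryl group on C10: 4-fluorophenyl in the 4-fluorophenyl member, 2-chlorophenyl in the 2-chlorophenyl member. On each side of each reaction this group stands directly on C10, an atom whose bonds change. Within the group, the fluorine sits on the aryl carbon opposite the one bonded to C10, and the chlorine sits on an aryl carbon next to the one bonded to C10.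

Reactants and products keep their gas-phase structures, and the solvent model is applied to these in a single-point calculation; the four reaction energies are electronic energies, computed at B3LYP-D3(BJ)/def2-SVP; reaction energies are ranked with their signs, the more negative being the lower, and not ranked at 1.0 kcal/mol or less apart; a reaction energy is, for both members, the difference between the separate, relaxed molecules of the two sides, left-hand side subtracted from right-hand side.

Taken in the gas phase, the reaction energy is 31.2 kcal/mol in the 4-fluorophenyl member's case and 29.8 kcal/mol in the 2-chlorophenyl member's, so that the 2-chlorophenyl member lies 1.4 kcal/mol lower.

In a conductor-like polarizable continuum model of acetonitrile, 33.6 kcal/mol is computed as the reaction energy of the 4-fluorophenyl member, 31.5 kcal/mol as that of the 2-chlorophenyl member: a difference of 2.1 kcal/mol, and the 2-chlorophenyl member lies lower.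

Run the 2-chlorophenyl member's reaction forwards and the 4-fluorophenyl member's backwards, on paper: the energy of that exchange is the 2-chlorophenyl member's reaction energy less the 4-fluorophenyl member's.

The step from the gas phase to the conductor-like model of acetonitrile changes the reaction energy of the 4-fluorophenyl member by +2.4 kcal/mol and that of the 2-chlorophenyl member by +1.7 kcal/mol: the difference goes from -1.4 kcal/mol to -2.1 kcal/mol, a change of 0.7 kcal/mol.

For 387 counted pairs from 281 reactions of the class, this change of medium shifts a reaction energy by 1.8 kcal/mol and the difference within a pair by 0.4 kcal/mol, median sizes; in eight pairs out of ten the difference changes by at most 1.0 kcal/mol; ranking is possible in the gas phase for 227 pairs: in the conductor-like model of acetonitrile the ranking comes out the same in 215, opposite in 1, too close to call in 11; this pair was itself counted for the class.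

For a pair of the class that was not counted, carry the difference in the gas phase over unchanged; eight times out of ten the difference in the conductor-like model of acetonitrile lies within 1.0 kcal/mol of that; the ranking is kept in 215 of 227 ranked pairs; a difference changes by 0.4 kcal/mol in the median, a reaction energy on its own shifts by 1.8 kcal/mol: at least twice as much; what is measured is the change of medium, not the error of the continuum model.

In this pair the difference changes by 0.7 kcal/mol, within the rule's 1.0 kcal/mol; and the 2-chlorophenyl member keeps the lower reaction energy from the gas phase to the conductor-like model of acetonitrile.

How often such an estimate holds was counted on some computed cases of the class; for further cases it may hold less often.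

The gas-phase reaction energies are better taken from ωB97M-V/def2-TZVP, which on the same geometries gives +23.2 kcal/mol for the 4-fluorophenyl member and +21.7 kcal/mol for the 2-chlorophenyl member.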